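`Cc1ccc([CH2:3][N:7]([CH2:5][c:6]2c(=O)[nH]c3ccc(C)cc3[cH:1]2)[C:8](=[O:2])[c:4]2ccco2)cc1`

The part that moves is the bond C8-N7, which joins the carbonyl carbon to the nitrogen of this molecule: `Cc1ccc([CH2:3][N:7]([CH2:5][c:6]2c(=O)[nH]c3ccc(C)cc3[cH:1]2)[C:8](=[O:2])[c:4]2ccco2)cc1`. Carbon C8 carries the oxygen O2 and the furan ring through C4. Nitrogen N7 carries a pair of methylene groups. C3 leads to a benzene ring with a methyl group at its far end, and C5 leads through C6 into a fused pair of rings, one holding a ring carbonyl and a ring nitrogen, the other a methyl group. No bond forms or breaks: this is a turn about the bond from carbon to nitrogen of a tertiary amide. Before the turn C3 stands on the side of O2, and after the turn C5 does. Behind coordinates and energies stands OrbMol v2, a neural network potential.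

The forecaster saw two arylmethyl groups on N7 and judged that the end forms would lie about level. The main cost of the turn was taken to be the lost donation of the nitrogen lone pair into the carbonyl, and the forecaster began from the figure for a simple amide. Several factors seemed to reduce that cost: the electron-rich furan already fed the carbonyl, and crowding between the furan and the methylene group beside it raised the starting form. At the saddle point, the furan could lie flat with the carbonyl and conjugate more fully, while the nitrogen groups escaped their clash by pyramidalising. In the gas phase, the more polar starting form also gained no extra stabilisation. Contact between the aromatic rings might be partly lost on turning, but the forecaster counted this as a minor effect. The forecaster therefore settled on a barrier below the simple amide figure and pictured a pyramidal N7 whose bond to C8 had stretched towards a single bond.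

Barriers start from the starting form, in gas-phase electronic energy. The turn costs a barrier of 17.5 kcal/mol. A single initial conformer stands behind the barrier. The guess for the barrier, 14.5 kcal/mol, proved 3.0 kcal/mol too low. The end minus the start comes to -0.5 kcal/mol, and the two count as level. The potential aims to copy ωB97M-V with def2-TZVPD.

The geometry follows the same three points. C8-N7 goes from 1.37 Å through 1.43 Å at the saddle to 1.36 Å. On the axis at the saddle point the forecaster said 1.44 Å, which is 0.01 Å too long. The angle sum at N7 moves from 359° through about 350° in the transition state to 358°. C8-C4 goes from 1.48 Å through 1.47 Å at the saddle to 1.49 Å. The turn itself is read from a pair of torsions. The torsion angle O2-C8-N7-C3 is about 10° before the turn, 78° in the transition state and about 160° after the turn. At the transition state the dihedral angle O2-C8-N7-C5 comes to -66°; it is about -160° before the turn and about -5° after the turn. C5-C6 turns as well on the way. The dihedral angle N7-C5-C6-C1 is about 105° before the turn, 96° at the saddle and about -50° after the turn. At the saddle point both groups on N7 lean toward O2, one on each face of the carbonyl plane. Just one of the two ways over the top was calculated.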